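Question: for the rearrangement `CS/[CH:8]=[CH:1]/[CH2:2][O:5][CH:6]=[CH2:7]>>CS[C@@H:8]([CH2:7][CH:6]=[O:5])[CH:1]=[CH2:2]`, which numbers can each be quoted as the barrier of the one saddle point, and what separates them?

The bonds change in a ring of six reacting atoms, C8, C1, C2, O5, C6 and C7, and the calculation finds this ring in a boat shape at the transition state. The drawn structures show what has to happen. In the reactant `[CH2:7]=[CH:6][O:5][CH2:2]/[CH:1]=[CH:8]/SC` the chain runs from C8 through C1, C2, O5 and C6 to C7, and its two ends are not bonded. C7-C8 forms and O5-C2 breaks. C6-O5 rises to a double bond, which gives the aldehyde group of `[CH2:2]=[CH:1][C@H:8]([CH2:7][CH:6]=[O:5])SC`. C2-C1 rises to a double bond as well. C7-C6 drops to a single bond, and C1-C8 drops to a single bond. The methylthio group stays on C8 throughout. One molecule goes in and one comes out.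

How high is the saddle point, and how does the value depend on the kind of energy and on the starting point of the count? A convention comes ahead of any value: unless something else is named, an energy here is an electronic energy at ωB97M-V/def2-TZVP on geometries from B3LYP-D3(BJ)/def2-SVP in the gas phase, and a barrier is counted from the reactant at its lowest located minimum.

On that footing the calculation gives a barrier of 37.6 kcal/mol in electronic energy above the reactant at its lowest located minimum at ωB97M-V/def2-TZVP//B3LYP-D3(BJ)/def2-SVP in the gas phase. There is a second starting point, the minimum in which the path ends on the reactant side, and counting from it yields a barrier of 37.6 kcal/mol in electronic energy above the minimum at the reactant end of the path at ωB97M-V/def2-TZVP//B3LYP-D3(BJ)/def2-SVP in the gas phase.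

Now the kind of energy, starting from the bare electronic energy. With the vibrational ground level included, going from electronic energy to electronic energy with zero-point energy at B3LYP-D3(BJ)/def2-SVP in the gas phase lowers the barrier, counted from the reactant at its lowest located minimum, by 2.0 kcal/mol. The thermal terms come next: going from electronic energy to enthalpy at B3LYP-D3(BJ)/def2-SVP in the gas phase lowers the barrier, counted from the reactant at its lowest located minimum, by 2.2 kcal/mol. For the harmonic free energy the computed result is a barrier of 36.3 kcal/mol in free energy (harmonic, 1 atm) above the reactant at its lowest located minimum at ωB97M-V/def2-TZVP//B3LYP-D3(BJ)/def2-SVP in the gas phase.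

What happens when the softest vibrations are handled differently? In the treatment after Grimme, the entropy of each vibration is placed between that of a harmonic oscillator and that of a free rotor, the closer to the rotor the softer the vibration, while zero-point energy and enthalpy remain harmonic. With this treatment, going from electronic energy to free energy (low modes after Grimme, 1 atm) at B3LYP-D3(BJ)/def2-SVP in the gas phase lowers the barrier, counted from the reactant at its lowest located minimum, by 1.5 kcal/mol.

Last comes the standard state, and with it the final entry of the answer is a barrier of 36.1 kcal/mol in free energy (low modes after Grimme, 1 M) above the reactant at its lowest located minimum at ωB97M-V/def2-TZVP//B3LYP-D3(BJ)/def2-SVP in the gas phase.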